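`O=[N+]([O-])c1cccc([C@H:9]2[CH:3]=[CH:8][CH2:5][CH:10]=[CH:2]2)c1`

Take the bonds H9-H5, H9-C9 and C5-H5, and ask what has to become of them in this reaction: `O=[N+]([O-])c1cccc([C@H:9]2[CH:3]=[CH:8][CH2:5][CH:10]=[CH:2]2)c1>>O=[N+]([O-])c1cccc(-[c:9]2[cH:3][cH:8][cH:5][cH:10][cH:2]2)c1.[H][H]`. As drawn, from left to right, this step is a loss of dihydrogen from a cyclohexa-1,4-diene to an arene.

What are you looking at on the left? A six-membered carbon ring, which you can walk as C9, C3, C8, C5, C10, C2, with double bonds drawn at C3-C8 and C10-C2. Where do the hydrogens that matter sit? C9 and C5 stand opposite each other in that ring, and each is joined to its two ring neighbours by single bonds. C9 carries H9 and a phenyl ring, and that phenyl ring has a nitro group meta to the bond that links the two rings. C5 is a methylene carbon: it carries H5 and one further hydrogen. C3, C8, C10 and C2 each carry one hydrogen, and those four stay in place as drawn.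

So what changes? H9-C9 breaks, C5-H5 breaks, and H9-H5 forms: two bonds break and one forms, and the two hydrogens come from opposite carbons of the ring. In the ring, C9-C3, C9-C2, C8-C5 and C5-C10, drawn single on the left, gain double-bond character. And the nitro group? It is drawn the same on both sides, and so is the bond that links the two rings.

What is new on the right? A second benzene ring, in which C9 bears the nitrophenyl ring and no hydrogen and C5 bears one hydrogen, and a molecule of dihydrogen made of H9 and H5.

Geometries from B3LYP-D3(BJ)/def2-SVP; on them electronic energies in the gas phase, barriers from the reactant at its lowest located minimum. The barrier of this step: 45.4 kcal/mol at B3LYP-D3(BJ)/def2-SVP; 48.9 kcal/mol at ωB97M-V/def2-TZVP; the move, +3.5 kcal/mol. Eight of ten of the 73 steps of its class computed alike show a move between +3.2 kcal/mol and +4.0 kcal/mol, with a median of +3.6 kcal/mol: this step lies inside that span. A next step of this class computed alike: its barrier at B3LYP-D3(BJ)/def2-SVP plus the class's median, give or take 0.4 kcal/mol, is what to expect at ωB97M-V/def2-TZVP: it held in eight of ten or more of these steps. This step's own sum, 49.0 kcal/mol, misses its barrier at ωB97M-V/def2-TZVP by 0.1 kcal/mol: within the allowance.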